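The exam question is to follow the step `COC(=O)[CH:8]=[N+:2]=[N-:7].Fc1ccc(C[C:6]#[CH:4])cc1>>COC(=O)[C@H:8]1[N:2]=[N:7][C:6](Cc2ccc(F)cc2)=[CH:4]1` along its path, from the structures to the energies.

In `COC(=O)[CH:8]=[N+:2]=[N-:7]`, C8 carries one hydrogen and the methyl ester group, and it is bonded to N2, which is bonded in turn to the terminal nitrogen N7. N2 is drawn with a positive formal charge and N7 with a negative one. In `[CH:4]#[C:6]Cc1ccc(F)cc1`, the terminal carbon C4 carries one hydrogen, and C6 carries the methylene group that links it to the fluorophenyl ring. The step drawn here, read from left to right, is a 1,3-dipolar cycloaddition of a diazo compound to an alkyne.

The product `COC(=O)[C@@H:8]1[CH:4]=[C:6](Cc2ccc(F)cc2)[N:7]=[N:2]1` holds a five-membered ring. Going round it from C8, the atoms are N2, N7, C6 and C4, and C4 closes the ring back to C8. Two bonds form: C8-C4 and N7-C6. C8-N2 drops to a single bond. C4-C6 is drawn triple on the left and double on the right. N2 and N7 carry no formal charge in the product as drawn. The ester group stays on C8 and the methylene group stays on C6, so these two substituted carbons lie on either side of C4. No bond of the fluorophenyl ring or of the ester group changes in the drawing.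

Two measures carry the path from here on: the energy and the orders of the new bonds. Unless something else is named, barriers are counted from the complex of the two partners and given in electronic energy, in the gas phase, at B3LYP-D3(BJ)/def2-SVP, and the bond orders are of Wiberg's kind, in the IAO basis.

Where on the path does the transition state lie? The transition state comes at 33% of the stretch of the path in which the bonds change. The atoms to look at there are C8 and C4, then N7 and C6. 33% into the stretch of the path in which the bonds change, the electronic energy at B3LYP-D3(BJ)/def2-SVP in the gas phase stands at 23.9 kcal/mol above the complex of the two partners; C8-C4 is 2.20 Å long (bond order 0.32), N7-C6 is 2.25 Å long (0.29).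

How high is the barrier? The calculation gives a 23.9 kcal/mol barrier above the complex of the two partners, in electronic energy at B3LYP-D3(BJ)/def2-SVP in the gas phase. Beside it stands a 26.0 kcal/mol barrier above the complex of the two partners, in electronic energy at ωB97M-V/def2-TZVP//B3LYP-D3(BJ)/def2-SVP in the gas phase.

How far have the forming bonds come at the transition state? Early or late is judged here by the bond orders: on average the two forming bonds have come 29% of their way at the transition state (early under 40%, late over 60%), which makes it early; the place on the way, in per cent of the stretch, is a second measure. The path has a single stage.

On the descent, the atoms to look at are again C8, C4, N7 and C6. 75% into the stretch of the path in which the bonds change, the electronic energy at B3LYP-D3(BJ)/def2-SVP in the gas phase stands at 7.2 kcal/mol below the complex of the two partners; C8-C4 is 1.70 Å long (bond order 0.88), N7-C6 is 1.84 Å long (0.78). From the point at 75% of that stretch the energy has 30.7 kcal/mol yet to fall to the minimum at the product end of the path. The calculation finds a reaction energy of -37.9 kcal/mol between the minima at the two ends of the path, in electronic energy at B3LYP-D3(BJ)/def2-SVP in the gas phase.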